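Notes to self, groups first, off the drawing `COc1cccc([C:2]2=[CH:4][CH2:1][CH:3]=[CH:10][CH2:7]2)c1>>COc1cccc(-[c:2]2[cH:4][cH:1][cH:3][cH:10][cH:7]2)c1.[H][H]`: the reactant ring has six carbons, and its aryl substituent, a phenyl ring with a methoxy group meta to the link, sits on C2, the carbon next to the methylene carbon C7. As drawn, from left to right, this step is a loss of dihydrogen from a cyclohexa-1,4-diene to an arene. C7's other neighbour is C10, a ring carbon with one hydrogen. The other methylene carbon, C1, has C4 and C3 as neighbours, again ring carbons with one hydrogen each. C2 carries no hydrogen. C1 and C7 stand three ring bonds apart by either route. H1 is one of the two hydrogens on C1, and H7 is one of the two on C7. H1-C1 breaks, C7-H7 breaks, and H1-H7 forms, giving dihydrogen. The other product is a methoxy-substituted biphenyl. In the ring, C1-C4, C1-C3, C2-C7 and C7-C10, single as drawn in the diene, gain double-bond character. C4-C2 and C10-C3, the two drawn double bonds, give up double-bond character in the arene. Every barrier here is an electronic energy at B3LYP-D3(BJ)/def2-SVP; every barrier is taken from the reactant at its lowest located minimum; no structure was relaxed in a solvent model: each such model acts on the gas-phase geometries as they are. For this step a barrier of 45.9 kcal/mol in a conductor-like polarizable continuum model of acetonitrile stands beside one of 46.2 kcal/mol in the SMD (solvation model based on density) continuum model of acetonitrile, a shift of +0.3 kcal/mol with the change of model. Across the 117 steps counted in this class, the median shift of the barrier is +0.3 kcal/mol; eight of ten lie between +0.2 kcal/mol and +0.3 kcal/mol; this step is one of the counted; it lies at the upper edge of that span. When a further step of the class is taken up, the barrier in the conductor-like model of acetonitrile plus 0.3 kcal/mol serves as the estimate of the one in the SMD model of acetonitrile, the margin being 0.1 kcal/mol, the farthest that the span runs from its median; no error of a continuum model is in that margin, only the spread of the shift. For the step at hand, 45.9 kcal/mol plus 0.3 kcal/mol gives 46.2 kcal/mol, the very value computed in the SMD model of acetonitrile, to the tenth; with nothing added the gap would be 0.3 kcal/mol.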